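Which quantity, of all those we can put on this board, moves from member to member along with the barrier when one group on an alkyne is swapped?

Let us take this slowly and begin with one drawing, the methylthio member: `O=c1o[cH:4][c:5](C(F)(F)F)[cH:9][cH:8]1.CS[C:1]#[C:7]C>>CS[C:1]1=[C:7](C)[C@H:4]2OC(=O)[C@@H:8]1[CH:9]=[C:5]2C(F)(F)F`. On the left stands the pyrone `O=c1[cH:8][cH:9][c:5](C(F)(F)F)[cH:4]o1`, a six-membered lactone ring. Its ring oxygen is bonded to C4, and its carbonyl carbon is bonded to C8. C5 stands next to C4 and bears a trifluoromethyl group, and C9 links C5 to C8. The other reactant is the alkyne `C[C:7]#[C:1]SC`, with a methylthio group on C1 and a methyl group on C7.

What does the drawing ask of these atoms? Two bonds form, C8-C1 and C4-C7, and each end of the triple bond finds a carbon of the ring. The result is `CS[C:1]1=[C:7](C)[C@H:4]2OC(=O)[C@@H:8]1[CH:9]=[C:5]2C(F)(F)F`, a bridged ring system in which the lactone stays as a link between C4 and C8. Around the new ring the remaining bonds are redrawn. C1-C7, triple in the alkyne, is a double bond in the product. C9-C5 rises to a double bond, C8-C9 drops to a single bond, and C5-C4 drops to a single bond as well.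

Now we swap the group. The pyrone stays the same throughout, and the other three alkynes are `C[C:7]#[C:1]C(F)(F)F`, `C[C:7]#[C:1]OC` and `C[C:7]#[C:1]Br`. In all four, the methyl group stands on C7 and the varied group on C1. The connection in the product is the same in every case as well, as the bromo member shows when we draw it out: `O=c1o[cH:4][c:5](C(F)(F)F)[cH:9][cH:8]1.C[C:7]#[C:1]Br>>C[C:7]1=[C:1](Br)[C@@H:8]2C(=O)O[C@H:4]1[C:5](C(F)(F)F)=[CH:9]2`. C1 bonds to C8, the ring carbon beside the carbonyl carbon, and C7 bonds to C4, the ring carbon beside the ring oxygen. The change between members therefore sits directly on a reacting atom.

We can sort the members by the atom attached to C1. The methylthio and methoxy members put sulfur and oxygen there, each carrying a methyl group. The bromo member puts a single bromine atom there. The trifluoromethyl member puts a carbon there that carries three fluorine atoms.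

That gives us our list of things to ask about, one at a time: the barrier, the reaction energy, the lengths of the two new bonds at the saddle point, and the charges on the four carbons that take part. How high is the climb in each case?

Before any energy goes on the board, we agree on its meaning: what follows is electronic energy at ωB97M-V/def2-TZVP on geometries from B3LYP-D3(BJ)/def2-SVP in the gas phase wherever nothing else is named, with each barrier counted from the separated molecules. Set against the same pyrone, the four alkynes stand as follows, in rising order of the barrier in electronic energy above the separated molecules at ωB97M-V/def2-TZVP//B3LYP-D3(BJ)/def2-SVP in the gas phase: the methylthio member, 21.2 kcal/mol, and the trifluoromethyl member, 21.9 kcal/mol, and the methoxy member, 22.0 kcal/mol, about the same; the bromo member, 24.1 kcal/mol. The whole series covers a range of 2.9 kcal/mol between the lowest and the highest value of the barrier in electronic energy above the separated molecules at ωB97M-V/def2-TZVP//B3LYP-D3(BJ)/def2-SVP in the gas phase in the series. Beside that we write down a range of 6.4 kcal/mol between the lowest and the highest value of the barrier in electronic energy above the separated molecules at B3LYP-D3(BJ)/def2-SVP in the gas phase in the series.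

Now we keep that line on the board and write others under it. Does the reaction energy go along with the barrier? For the four reactions we have, in rising order of the reaction energy in electronic energy between the separate, relaxed molecules of the two sides at ωB97M-V/def2-TZVP//B3LYP-D3(BJ)/def2-SVP in the gas phase: the methoxy member, -47.0 kcal/mol; the bromo member, -45.2 kcal/mol; the trifluoromethyl member, -42.6 kcal/mol; the methylthio member, -40.6 kcal/mol.

Next we leave the two ends of the reaction and turn to the saddle point itself. What does it look like from member to member? One convention comes before we talk about how far any bond has come: bond orders are Wiberg bond orders in the IAO basis and charges are IAO charges, at B3LYP-D3(BJ)/def2-SVP. The overall position on the path is quickly stated: the transition state is early in all four members.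

Let us look at the new bonds one at a time. For the bond that joins the methyl-bearing carbon to the ring, we write, in rising order of the length of C4-C7 at the transition state: the methylthio member, 1.81 Å; the methoxy member, 1.85 Å; the bromo member, 2.22 Å, and the trifluoromethyl member, 2.25 Å, about the same. For the bond that joins the carbon bearing the varied group to the ring, we write, in rising order of the length of C8-C1 at the transition state: the trifluoromethyl member, 2.25 Å; the bromo member, 2.32 Å; the methoxy member, 2.97 Å; the methylthio member, 3.45 Å.

Those two lines compare the members with each other. How do the two bonds stand against each other inside a single member? We take the members one by one. At the transition state of the methylthio member, C4-C7 is further along than C8-C1, and C4-C7 is further along than C8-C1 at the transition state of the methoxy member. Turning to the trifluoromethyl member, C4-C7 and C8-C1 are about equally far along at the transition state of the trifluoromethyl member. For the bromo member the optimised structure offers the two distances themselves: C8-C1 at the transition state of the bromo member, 2.32 Å, is longer than C4-C7, 2.22 Å.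

The last quantity on our list is charge, and again we go atom by atom. We begin on the carbon that bears the varied group, where in rising order of the charge on C1 at the transition state: the methylthio member, -0.20 e, and the bromo member, -0.18 e, about the same; the trifluoromethyl member, -0.12 e; the methoxy member, 0.23 e. Its partner in the triple bond carries the methyl group, and for that atom we write, in rising order of the charge on C7 at the transition state: the methoxy member, -0.10 e; the bromo member, -0.04 e; the methylthio member, -0.01 e; the trifluoromethyl member, 0.02 e.

Now we cross to the pyrone. The ring carbon beside the carbonyl carbon comes next. In rising order of the charge on C8 at the transition state: the methylthio member, -0.28 e, and the methoxy member, -0.26 e, about the same; the bromo member, -0.18 e, and the trifluoromethyl member, -0.18 e, about the same.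

One carbon remains on the board, the one bound to the ring oxygen. The two members with a methyl-bearing heteroatom show C4 with a charge of 0.13 e at the transition state of the methylthio member and C4 with a charge of 0.13 e at the transition state of the methoxy member. The remaining two show C4 with a charge of 0.11 e at the transition state of the trifluoromethyl member and C4 with a charge of 0.11 e at the transition state of the bromo member.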